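`[N-:9]=[N+:8]=[O:6].COC(=O)[C:1](NC(C)=O)=[CH2:4]`

The alkene carbon C1 carries two groups, a methyl ester joined through its carbonyl carbon and an acetamido group joined through its nitrogen, and its partner C4 is a methylene end with two hydrogens, in the reaction `[N-:9]=[N+:8]=[O:6].COC(=O)[C:1](NC(C)=O)=[CH2:4]>>COC(=O)[C@:1]1(NC(C)=O)[O:6][N:8]=[N:9][CH2:4]1`. The step drawn here, read from left to right, is a 1,3-dipolar cycloaddition of nitrous oxide to an alkene.

The alkene `[CH2:4]=[C:1](NC(C)=O)C(=O)OC` holds its two reacting atoms in the double bond C1-C4. The ester group and the acetamido group stand on C1 on both sides of the arrow, and none of their own bonds changes. The other molecule, `[N-:9]=[N+:8]=[O:6]`, is a chain of three atoms. N9 is a terminal nitrogen with a formal negative charge, N8 is the central nitrogen with a formal positive charge, and O6 is the terminal oxygen, drawn with no formal charge. Double bonds are drawn from N8 to each of its two neighbours.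

The two ends of this chain are the atoms that take up new partners. O6 bonds to C1, the carbon with the ester and acetamido groups, and N9 bonds to C4, the methylene end. Two bonds form in the same step: O6-C1 and N9-C4. C1-C4 drops to a single bond, and O6-N8 drops to a single bond. The link between N8 and N9 is drawn as a double bond in reactant and product alike.

The product `COC(=O)[C@@:1]1(NC(C)=O)[CH2:4][N:9]=[N:8][O:6]1` contains a new five-membered ring of C1, O6, N8, N9 and C4, and it is drawn with no formal charges. C1 now bears O6, C4, the ester group and the acetamido group, four different substituents, and it is drawn as a single configuration. C4 remains a methylene carbon, now bonded to N9.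

B3LYP-D3(BJ)/def2-SVP for energies, geometries and harmonic frequencies alike, ideal gases at 298.15 K and 1 atm each; in this class two molecules meet at the saddle point, and barriers count from the separated molecules. From electronic to Gibbs free energy a barrier adds three changes: zero-point energy, thermal enthalpy, and entropy times minus the temperature. This reaction's barrier: 21.2 kcal/mol in electronic energy, 33.2 kcal/mol in free energy; the correction is +12.0 kcal/mol. By itself the entropy term is +12.0 kcal/mol: two molecules that moved freely are one unit at the saddle point, and that motion is now vibration. 76 reactions of the class are counted: their median correction is +12.0 kcal/mol, and four of five run from +11.7 kcal/mol to +12.3 kcal/mol; here it lies inside that range. A margin of 0.3 kcal/mol around the electronic barrier plus 12.0 kcal/mol took in at least four in five of these reactions: keep it for a further reaction. For this reaction the sum is 33.2 kcal/mol, the computed barrier 33.2 kcal/mol: a gap of 0.0 kcal/mol, inside the margin. This step's electronic barrier is better taken from ωB97M-V/def2-TZVP, which on the same geometries gives 28.3 kcal/mol.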